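`Clc1ccc([N+:1]([CH-:5][CH:8]=[CH2:6])=[CH2:4])cc1`

In the reactant, N1 carries a chlorophenyl ring and a formal positive charge, and a double bond ties it to the methylene end C4. Its third neighbour, C5, bears a formal negative charge and a hydrogen, and C5 also carries the vinyl group made of C8 and the methylene end C6. C4 and C6 are the two terminal carbons of a chain of five atoms running C4, N1, C5, C8, C6. The step as drawn is `Clc1ccc([N+:1]([CH-:5][CH:8]=[CH2:6])=[CH2:4])cc1>>Clc1ccc([N:1]2[CH:5]=[CH:8][CH2:6][CH2:4]2)cc1`. The step drawn here, read from left to right, is a 1,5-electrocyclisation of a C-vinyl azomethine ylide. Reading the two sides against each other, C4-C6 forms, N1-C4 drops to a single bond, C5-C8 rises to a double bond and C8-C6 drops to a single bond. The product holds a five-membered ring with nitrogen in it, the chlorophenyl ring stays on nitrogen, and the formal charges of the reactant are gone.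

How high is the saddle point between these structures? From which point on the path is that height counted, and what do other levels of theory and continuum solvents do to the number? Energies are given in electronic energy at ωB97M-V/def2-TZVP//B3LYP-D3(BJ)/def2-SVP in the gas phase, unless something else is named, and a barrier is counted from the reactant at its lowest located minimum. On this convention the calculation finds a barrier of 7.3 kcal/mol in electronic energy above the reactant at its lowest located minimum at ωB97M-V/def2-TZVP//B3LYP-D3(BJ)/def2-SVP in the gas phase. A second starting point is the minimum at the reactant end of the path, and from there the step has a barrier of 8.1 kcal/mol in electronic energy above the minimum at the reactant end of the path at ωB97M-V/def2-TZVP//B3LYP-D3(BJ)/def2-SVP in the gas phase.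

What becomes of the barrier when the geometries stay fixed and the level of theory is exchanged? On the geometries optimised at B3LYP-D3(BJ)/def2-SVP, the saddle point's and those of the minima on both sides, the barrier in electronic energy above the reactant at its lowest located minimum in the gas phase comes to 8.9 kcal/mol at B3LYP-D3(BJ)/def2-SVP, 8.8 kcal/mol at M06-2X/def2-TZVP, 8.2 kcal/mol at PBE0-D3(BJ)/def2-TZVP and 7.3 kcal/mol at ωB97M-V/def2-TZVP. Two of these levels can be set directly against the one that produced the geometries. Set against B3LYP-D3(BJ)/def2-SVP, M06-2X/def2-TZVP//B3LYP-D3(BJ)/def2-SVP moves the barrier, counted from the reactant at its lowest located minimum, by 0.1 kcal/mol, which counts as about the same, both in electronic energy in the gas phase. Set against B3LYP-D3(BJ)/def2-SVP, PBE0-D3(BJ)/def2-TZVP//B3LYP-D3(BJ)/def2-SVP moves the barrier, counted from the reactant at its lowest located minimum, by 0.7 kcal/mol, which counts as about the same, both in electronic energy in the gas phase.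

Continuum solvent comes last, with two models for each of two solvents. Going from the gas phase to a conductor-like polarizable continuum model of acetonitrile at B3LYP-D3(BJ)/def2-SVP, in electronic energy, moves the barrier, counted from the reactant at its lowest located minimum, by 0.3 kcal/mol, which counts as about the same, and going from the gas phase to the SMD (solvation model based on density) continuum model of acetonitrile at B3LYP-D3(BJ)/def2-SVP, in electronic energy, moves the barrier, counted from the reactant at its lowest located minimum, by 0.8 kcal/mol, which counts as about the same. Going from the gas phase to a conductor-like polarizable continuum model of toluene at B3LYP-D3(BJ)/def2-SVP, in electronic energy, moves the barrier, counted from the reactant at its lowest located minimum, by 0.1 kcal/mol, which counts as about the same, and going from the gas phase to the SMD (solvation model based on density) continuum model of toluene at B3LYP-D3(BJ)/def2-SVP, in electronic energy, moves the barrier, counted from the reactant at its lowest located minimum, by 0.4 kcal/mol, which counts as about the same.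

Where does the step lead? The step has a reaction energy of -43.1 kcal/mol in electronic energy between the minima at the two ends of the path at B3LYP-D3(BJ)/def2-SVP in the gas phase. The path shows a reaction energy of -48.3 kcal/mol in electronic energy between the minima at the two ends of the path at ωB97M-V/def2-TZVP//B3LYP-D3(BJ)/def2-SVP in the gas phase.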